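How far does the computed barrier of this step depend on the method, and what do I allow for on a next step of its kind?

Let us begin with the drawing and with what sits on the reacting atoms: `C([NH:6][CH:8]=[O:3])[CH2:7][OH:2]>>C([NH:6][CH2:8][OH:3])[CH:7]=[O:2]`.

The steps classed with this one are steps that start from one molecule, taken from two public data sets and computed anew; they share one pattern of bonds with it: a carbon-hydrogen bond forms, a hydrogen-oxygen bond forms, a carbon-hydrogen bond breaks, a hydrogen-oxygen bond breaks, a carbon-oxygen single bond becomes a double bond and a carbon-oxygen double bond becomes a single bond.

Membership goes by the changing bonds and by which of them share an atom, not by what else the molecule bears; the largest member has 10 non-hydrogen atoms.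

The reactant `[O:3]=[CH:8][NH:6]C[CH2:7][OH:2]` is a formamide whose nitrogen carries a hydroxyethyl chain. The formyl carbon C8 bears O3 as its double-bonded oxygen, one hydrogen of its own, and N6. N6 bears one hydrogen and links C8 to an unlabelled methylene carbon, which is joined to C7. C7 is the alcohol carbon: it bears O2, which holds H2, and two hydrogens, of which H7 is the one that reacts. Two atoms stand between the reacting carbons C7 and C8: that methylene carbon and N6.

Two bonds break, C7-H7 and O2-H2, and two bonds form, C8-H7 and O3-H2. O2-C7 rises to a double bond, and C8-O3 drops to a single bond. At the saddle point, six of the seven named atoms form a ring, and the other labelled atom lies outside it. New in the product `[O:2]=[CH:7]C[NH:6][CH2:8][OH:3]` are an aldehyde group at C7, which now bears O2 and one hydrogen, and a hydroxyl group on C8, which now bears O3 with the former H2, two hydrogens and N6.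

Gas phase, electronic energies, barriers from the minimum at the reactant end of the path; the geometries come from B3LYP-D3(BJ)/def2-SVP.

+1.6 kcal/mol: by so much this step's barrier moves from B3LYP-D3(BJ)/def2-SVP, 61.3 kcal/mol, to ωB97M-V/def2-TZVP, 62.9 kcal/mol.

The 80 steps of its class computed alike show +3.2 kcal/mol in the median for that change, eight of ten between +1.9 kcal/mol and +5.4 kcal/mol: this step lies under the lower end of that span.

The barrier at ωB97M-V/def2-TZVP of a next step computed alike is estimated by its barrier at B3LYP-D3(BJ)/def2-SVP with the class's median added, give or take 2.2 kcal/mol: the sum lay that near in eight of ten or more of the steps counted.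

Taken as it is, this step's barrier at B3LYP-D3(BJ)/def2-SVP misses the one at ωB97M-V/def2-TZVP by 1.6 kcal/mol; with the median added the sum reads 64.5 kcal/mol and misses by 1.6 kcal/mol: within the allowance; the allowance is the greater distance from the median to an end of the span, so a step past the end nearer the median may still lie within it.

The 80 steps counted include this step.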